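Question: which bonds have to be made and broken, and between which labelled atoms, in the step `N[C:8](N)=[CH:3][C:2](=O)[CH3:5]>>N[C:8](N)([CH:3]=[C:2]=O)[CH3:5]`, and what sits at the reacting atoms? The class of this step gathers steps that start from one molecule, drawn from two public data sets and recomputed at one level, in each of which, as here, a carbon-carbon bond forms, a carbon-carbon bond breaks, a carbon-carbon single bond becomes a double bond and a carbon-carbon double bond becomes a single bond. In the steps of one class the same bonds change and the same ones share an atom; the members have at most 10 non-hydrogen atoms.

The bond to be made is C5-C8 and the bond to be broken is C5-C2. C5 is the carbon of a methyl group and carries three hydrogens; it is bonded to C2 in the reactant and to C8 in the product. The reactant is an open-chain molecule of seven non-hydrogen atoms, with the carbon chain C5, C2, C3, C8. C2 is a ketone carbon: it bears the carbonyl oxygen and is bonded to C5 and C3. C3 bears one hydrogen and is joined to C8 by a double bond. C8 bears two amino groups. The C8-C3 double bond drops to a single bond, and C2-C3 rises to a double bond. At the saddle point the reacting atoms C2, C3, C8 and C5 form a ring of four atoms. The product, an isomer of the reactant, is a ketene: C2 is bonded by double bonds to C3 and to the oxygen, and C8 is a saturated carbon bearing two amino groups, C5 and C3.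

One level throughout, B3LYP-D3(BJ)/def2-SVP, geometries and harmonic frequencies included; 298.15 K, an ideal gas at 1 atm; in this class one molecule passes through the saddle point; each barrier is taken from the minimum at the reactant end of the path. The Gibbs free energy of activation is the electronic barrier plus the changes in zero-point energy and thermal enthalpy, plus the entropy term, which is minus the temperature times the change in entropy. The electronic barrier of this step, 67.0 kcal/mol, becomes 64.4 kcal/mol in free energy: the correction amounts to -2.6 kcal/mol. 812 of this class's steps give a median correction of -2.1 kcal/mol; their middle four fifths span -3.8 kcal/mol to -0.1 kcal/mol; the step told here lies inside that range. With 2.1 kcal/mol taken off, the electronic barrier met the barrier in free energy within 2.0 kcal/mol in at least four of five counted steps; the same serves for a further step of the class. Checked on this step itself: 64.9 kcal/mol from the rule, 64.4 kcal/mol from the calculation, a distance of 0.5 kcal/mol, inside the margin.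

How often such an estimate holds was counted on some computed cases of the class; for further cases it may hold less often.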